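A: The reaction is `FC(F)(F)[C:8](CCCC/[CH:1]=[CH:7]/[CH:9]=[CH2:3])=[CH2:4]>>FC(F)(F)[C@@:8]12CCCC[C@H:1]1[CH:7]=[CH:9][CH2:3][CH2:4]2`, and the bonds to make are C3-C4 and C1-C8, with none to break outright.

B: What do those two bonds join?

A: The diene runs C1, C7, C9, C3, with C7-C1 and C3-C9 drawn as its double bonds. C3 is its methylene end. The alkene is C4 and C8: C4 is a methylene end, and C8 bears the trifluoromethyl group.

B: And the chain between them?

A: Four methylene groups link C8 to C1, and diene and alkene belong to one molecule.

B: Which rings does the product have, then?

A: Two six-membered rings that share C1-C8. One holds the four methylene carbons of the chain with C1 and C8. The other holds C1, C7, C9, C3, C4 and C8.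

B: What happens to the three double bonds of the reactant?

A: C7-C1 drops to a single bond. C3-C9 drops to a single bond. C4-C8 drops to a single bond as well.

B: And the double bond of the product?

A: C9-C7 rises to a double bond, and it stands in the ring that holds C3 and C4.

B: What does C8 look like in the product?

A: It has four carbon neighbours: C1, C4, the carbon of the trifluoromethyl group and the end of the chain. C1 has three carbon neighbours and one hydrogen.

B: How high is the pass for this step?

A: No structure was relaxed in a solvent: each number there rests on single points at the gas-phase geometries and is set against the gas phase; energies are electronic, at B3LYP-D3(BJ)/def2-SVP, the barrier counted from the minimum at the reactant end of the path; 0.5 kcal/mol or less counts as about the same.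

B: For this closure of both rings the calculation finds a barrier of 17.9 kcal/mol in the gas phase.

A: C8 carries the trifluoromethyl group on both sides of the arrow.

B: In the conductor-like model acetonitrile leaves the barrier unchanged to the tenth of a kcal/mol and toluene leaves it unchanged to the tenth of a kcal/mol: both count as about the same as in the gas phase.

A: C1 keeps its one hydrogen in the product.

B: In SMD acetonitrile lowers the barrier by 0.2 kcal/mol and toluene lowers it by 0.2 kcal/mol: both count as about the same as in the gas phase.

A: The four methylene carbons of the chain link C8 to C1 in reactant and product alike.

B: The conductor-like model and SMD lie within 0.5 kcal/mol of each other in the barrier, for each solvent.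

A: C3 and C4 end as neighbouring methylene groups of the ring that holds the double bond.

B: Charges are IAO charges.

A: The labelled atoms are the diene carbons C1, C7, C9 and C3 and the alkene carbons C4 and C8: C3-C4 forms, C1-C8 forms, C9-C7 rises to a double bond, C3-C9 drops to a single bond, C7-C1 drops to a single bond and C4-C8 drops to a single bond.

B: At the transition state the labelled atoms bear about as much charge, signs aside, as at the reactant end of the path.

A: Of every 100 steps computed alike whose labelled atoms bear about as much charge, signs aside, at the transition state, acetonitrile in the conductor-like model lowers the barrier in 51, leaves it about the same in 33 and raises it in 16: this step is one of the 33 with about the same barrier; in SMD acetonitrile leaves this step's barrier about the same.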